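What has to be broken and what has to be made between the labelled atoms of `N[C@H:4]1[CH:8]=[CH:2][CH2:5]1>>N/[CH:4]=[CH:8]\[CH:2]=[CH2:5]`, and what barrier does the step carry? As drawn, from left to right, this step is an electrocyclic ring opening of a cyclobutene. The one bond that has to be broken is C4-C5: C4-C5 breaks. C4-C8 rises to a double bond. C2-C5 rises to a double bond. C8-C2 drops to a single bond. No bond forms between atoms that stand apart in the reactant, since all four changes concern bonds that the four-membered ring already contains.

The reactant is an aminocyclobutene, and its ring runs from C4 to C8, on to C2, on to C5 and back to C4. C4 carries the amino group and one hydrogen, and it is drawn as a stereocentre. C8 and C2 carry one hydrogen each and share the double bond of the ring. C5 is a methylene carbon with two hydrogens and no substituent. The amino group is the one substituent on the ring, its bond to C4 stands in both structures, and it is absent from the bonds that change. Neither structure carries a formal charge, and no hydrogen passes from one atom to another.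

The product is an aminobutadiene, an open chain of the same four carbons with C4 and C5 as its two ends. Its new double bonds lie at C4-C8 and C2-C5. C4 now bears the amino group and one hydrogen on a doubly bonded carbon, and it has ceased to be a stereocentre. The drawing places the amino group and C2 on the same side of the C4-C8 double bond, and C5 is the terminal methylene end. B3LYP-D3(BJ)/def2-SVP, gas phase, for energies, geometries and harmonic frequencies alike; in this class one molecule passes through the saddle point, and both barriers count from the reactant at its lowest located minimum. Zero-point energy is what a molecule's vibrations keep at absolute zero; a barrier takes in its change from starting point to saddle point. The barrier goes from 36.0 kcal/mol in electronic energy to 34.1 kcal/mol with zero-point energy: by -1.9 kcal/mol. Over 208 counted reactions of the class: a median of -1.8 kcal/mol, -2.1 kcal/mol to -1.6 kcal/mol for four in five. What to try on a further reaction of the class: take off 1.8 kcal/mol, allow a margin of 0.3 kcal/mol; at least four cases in five stayed inside that. What the median correction gives here, 34.2 kcal/mol, misses the computed 34.1 kcal/mol by 0.1 kcal/mol: inside the margin.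

How often such an estimate holds was counted on some computed cases of the class; for further cases it may hold less often.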